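How far, and which way, is the barrier of the step `C1N2[CH2:1][C@H:6]2[C@H:9]1[OH:3]>>[H][H].C(N1[CH:1]=[CH:6]1)[CH:9]=[O:3]` corrected between two kinds of energy, and what margin belongs on a further step of its class? The ring of atoms in which the bonds change runs, at the saddle point, through H3, H1, C1, C6, C9 and O3. A hydrogen-hydrogen bond forms, a carbon-carbon bond breaks, a carbon-hydrogen bond breaks, a hydrogen-oxygen bond breaks, a carbon-carbon single bond becomes a double bond and a carbon-oxygen single bond becomes a double bond: this step and the other members of its class, steps that start from one molecule, taken from two public data sets and computed anew, share this pattern of bonds. In the steps of one class the same bonds change and the same ones share an atom; the members have at most 8 non-hydrogen atoms. The reactant, `[OH:3][C@H:9]1CN2[CH2:1][C@@H:6]12`, is a bicyclic alcohol with five ring atoms and a tertiary amine nitrogen. That nitrogen is a corner of a three-membered ring, with C1 and C6, and of a four-membered ring, with C6, C9 and an unlabelled methylene carbon; the two rings share the bond from nitrogen to C6. C1 is a methylene carbon bearing H1 and a second hydrogen. C6 bears one hydrogen. C9 bears one hydrogen and the hydroxyl oxygen O3, which carries H3. C6 and C9 are drawn as stereocentres. In the step, C1-H1 breaks and O3-H3 breaks. H3-H1 forms, and this new bond is the molecule `[H][H]`. C9-C6 breaks, and the four-membered ring is lost. C1-C6 rises to a double bond, and O3-C9 rises to a double bond. The organic product, `[O:3]=[CH:9]CN1[CH:1]=[CH:6]1`, has a carbon-carbon double bond in its three-membered ring, with one hydrogen on each of C1 and C6, and an aldehyde group at C9, linked through the methylene carbon to the ring nitrogen. In this class one molecule passes through the saddle point; level, geometries and harmonic frequencies: B3LYP-D3(BJ)/def2-SVP; an ideal gas, 298.15 K, 1 atm; barriers count from the minimum at the reactant end of the path. From electronic to Gibbs free energy a barrier adds three changes: zero-point energy, thermal enthalpy, and entropy times minus the temperature. In free energy the barrier of this step reads 85.3 kcal/mol, in electronic energy 93.5 kcal/mol: they differ by the correction, -8.2 kcal/mol. A lone molecule gives up neither its translation nor much of its rotation on the way up, so the entropy term stays small: -0.2 kcal/mol. In the 41 steps counted for this class the median correction is -7.5 kcal/mol, four in five from -8.7 kcal/mol to -5.5 kcal/mol; this step's correction lies inside that range. A margin of 2.0 kcal/mol around the electronic barrier less 7.5 kcal/mol took in at least four in five of these steps: keep it for a further step. Checked on this step itself: 86.0 kcal/mol from the rule, 85.3 kcal/mol from the calculation, a distance of 0.7 kcal/mol, inside the margin. With the geometries unchanged, a better level, ωB97M-V/def2-TZVP, gives this step an electronic barrier of 103.1 kcal/mol.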